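The bonds that have to be made and broken are named by the atom labels of the reaction `N[C:8](=O)[OH:2].C=C(C)[CH2:1]O>>C=C(C)[CH:1](O)[C:8](N)=O.[OH2:2]`. Sorted by what happens to the bonds, this step stands with steps that start from two molecules, from a public data set, recomputed alike, in which likewise a carbon-carbon bond forms, a hydrogen-oxygen bond forms, a carbon-hydrogen bond breaks and a carbon-oxygen bond breaks. For the class it counts which bonds change and which of them share an atom, nothing else in the molecules; no member has more than 10 non-hydrogen atoms. C1-C8 and H1-O2 form; C1-H1 and C8-O2 break. One reactant is carbamic acid, whose lone carbon, C8, carries an amino group, a carbonyl oxygen and the hydroxyl group with O2 as its oxygen. C8 bears no hydrogen, and three heteroatoms surround it. The other reactant is methallyl alcohol, a primary alcohol. Its carbon C1 carries a hydroxyl group and two hydrogens, one of them H1, and is joined to an alkene carbon that also bears a methyl group and a double bond to a terminal methylene. The two reacting carbons thus come from different molecules, and each gives up one atom: C1 gives up H1 and C8 gives up O2. At the saddle point the reacting atoms C1, C8, O2 and H1 make up a ring of four atoms. In the product the new C1-C8 bond links the alcohol carbon to an amide carbon, giving an alpha-hydroxy amide, in which C1 now bears C8 where H1 stood. O2, with its own hydrogen and the former H1, is now a molecule of water. The geometries come from B3LYP-D3(BJ)/def2-SVP; the barriers, electronic energies in the gas phase, count from the separated molecules. This step's barrier reads 74.9 kcal/mol at B3LYP-D3(BJ)/def2-SVP and 81.2 kcal/mol at ωB97M-V/def2-TZVP, a move by +6.3 kcal/mol. Among the 72 steps of its class computed alike the median move is +6.3 kcal/mol; between +4.5 kcal/mol and +8.4 kcal/mol lie eight of ten: this step lies inside that span. What carries over to a next step computed alike is the barrier at B3LYP-D3(BJ)/def2-SVP plus the class's median, with an allowance of 2.1 kcal/mol, as an estimate of the barrier at ωB97M-V/def2-TZVP: in the class itself that held for eight of ten or more of the steps. On this step itself the barrier at B3LYP-D3(BJ)/def2-SVP lies 6.3 kcal/mol from the one at ωB97M-V/def2-TZVP; the median added brings it to 81.2 kcal/mol, 0.0 kcal/mol away: within the allowance. This step is itself among the 72 steps counted.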